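Start with the groups that sit on the reacting atoms, as you can read them off this reaction: `Fc1ccc([C@@H:9]([C:4]#[CH:7])[O:3][CH:2]=[CH2:8])cc1>>Fc1ccc([CH:9]=[C:4]=[CH:7][CH2:8][CH:2]=[O:3])cc1`. The step drawn here, read from left to right, is a propargyl Claisen-type [3,3]-sigmatropic rearrangement to an allene.

What does the reactant carry? Its hub is C9, a stereocentre as drawn, which bears one hydrogen, a para-fluorophenyl group, the oxygen O3 and the alkyne carbon C4. The alkyne is terminal: C4 is triple-bonded to C7, and C7 bears one hydrogen. O3 is an ether oxygen, and its other neighbour is C2, the inner carbon of a vinyl group. C2 bears one hydrogen, and C8 is the methylene end of that vinyl group. The fluorine stands on the aromatic ring, para to C9, outside the reacting atoms.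

Which atoms take part? The chain runs C8, C2, O3, C9, C4, C7, and at the saddle point these reacting atoms form a ring of six atoms.

What changes on the oxygen side? O3-C9 breaks, C2-O3 rises to a double bond and C8-C2 drops to a single bond, so C2 ends as an aldehyde carbon that keeps its hydrogen.

And at the alkyne end? C8-C7 forms, a new carbon-carbon bond that places C8 as a methylene between C2 and C7. The triple bond C4-C7 drops to a double bond, and C9-C4 rises to a double bond. The new allene runs along C9, C4 and C7, with the para-fluorophenyl group and one hydrogen on C9, and one hydrogen and C8 on C7.

Both barriers are electronic energies in the gas phase, counted from the reactant at its lowest located minimum, on geometries from B3LYP-D3(BJ)/def2-SVP. At M06-2X/def2-TZVP this step's barrier is 31.0 kcal/mol, at ωB97M-V/def2-TZVP 30.0 kcal/mol: a move by -1.0 kcal/mol. That move has a median of -1.2 kcal/mol in its class (112 steps computed alike) and runs from -1.8 kcal/mol to -0.9 kcal/mol in eight of ten: this step lies inside that span. What to allow for on a next step of this class computed alike: 0.6 kcal/mol around the barrier at M06-2X/def2-TZVP with the class's median added, as in eight of ten or more of these steps. On this step itself 31.0 kcal/mol with the median added gives 29.8 kcal/mol, 0.2 kcal/mol from the 30.0 kcal/mol at ωB97M-V/def2-TZVP: within that allowance; taken as it is, the barrier at M06-2X/def2-TZVP misses that at ωB97M-V/def2-TZVP by 1.0 kcal/mol; this step is one of the 112 steps counted.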